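On the left of `C[N+:8](C)([O-:9])[CH2:7]/[CH:6]=[CH:3]/C1OCCO1>>C[N:8](C)[O:9][C@@H:3](C1OCCO1)[CH:6]=[CH2:7]`, the nitrogen N8 carries a formal positive charge and two methyl groups, and it is bonded to the oxygen O9, which has a formal negative charge, and to the methylene carbon C7. C7 is joined to C6, and C6 is doubly bonded to C3, which bears the acetal carbon with its two ring oxygens. On the right, O9 stands on C3 and stays bonded to a now neutral N8, and the alkene has become a terminal vinyl group. C3-O9 forms and C7-N8 breaks, while C6-C7 rises to a double bond and C3-C6 drops to a single bond. The step drawn here, read from left to right, is a [2,3]-Meisenheimer rearrangement of an allylic amine oxide.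

The forecaster reasoned that the charges on N8 and O9 would disappear. It reasoned that a stronger carbon-oxygen bond would replace a carbon-nitrogen bond. The forecaster concluded that the step would release energy. It expected a cyclic shift through a compact ring to be well organized. The forecaster thought that the acetal carbon on C3 would resist the approach of O9 and would also pull electron density inductively. It judged that these two effects would roughly cancel.

Here the level is ωB97M-V/def2-TZVP//B3LYP-D3(BJ)/def2-SVP in the gas phase, energies are told in electronic energy and a barrier is measured from the reactant at its lowest located minimum, save where something else is named. The climb comes out as a barrier that comes to 19.7 kcal/mol in electronic energy above the reactant at its lowest located minimum at ωB97M-V/def2-TZVP//B3LYP-D3(BJ)/def2-SVP in the gas phase. The blind forecast of 22.0 kcal/mol for the barrier in electronic energy above the reactant at its lowest located minimum at ωB97M-V/def2-TZVP//B3LYP-D3(BJ)/def2-SVP in the gas phase proved 2.3 kcal/mol too high.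

The kind of energy comes next. Zero-point energy gives a barrier that comes to 18.1 kcal/mol in electronic energy with zero-point energy above the reactant at its lowest located minimum at ωB97M-V/def2-TZVP//B3LYP-D3(BJ)/def2-SVP in the gas phase. Enthalpy then shows a barrier that comes to 18.1 kcal/mol in enthalpy above the reactant at its lowest located minimum at ωB97M-V/def2-TZVP//B3LYP-D3(BJ)/def2-SVP in the gas phase. Turning to free energy, the step has a barrier that comes to 18.4 kcal/mol in free energy (harmonic, 1 atm) above the reactant at its lowest located minimum at ωB97M-V/def2-TZVP//B3LYP-D3(BJ)/def2-SVP in the gas phase. Treating the low modes apart, it shows a barrier that comes to 18.2 kcal/mol in free energy (low modes after Grimme, 1 atm) above the reactant at its lowest located minimum at ωB97M-V/def2-TZVP//B3LYP-D3(BJ)/def2-SVP in the gas phase. The standard state of a free energy for dissolved species is a fixed reference concentration of each species. On that footing the step has a barrier that comes to 18.4 kcal/mol in free energy (harmonic, 1 M) above the reactant at its lowest located minimum at ωB97M-V/def2-TZVP//B3LYP-D3(BJ)/def2-SVP in the gas phase. The low-mode treatment on the same footing shows a barrier that comes to 18.2 kcal/mol in free energy (low modes after Grimme, 1 M) above the reactant at its lowest located minimum at ωB97M-V/def2-TZVP//B3LYP-D3(BJ)/def2-SVP in the gas phase.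

The structures stay fixed while the method of evaluating them changes. Level after level on the same structures (the saddle point and the minima on both sides, from B3LYP-D3(BJ)/def2-SVP), the barrier in electronic energy above the reactant at its lowest located minimum in the gas phase reads 9.0 kcal/mol at B3LYP-D3(BJ)/def2-SVP, 11.5 kcal/mol at B3LYP/6-31G(d), 21.2 kcal/mol at M06-2X/def2-TZVP, 18.6 kcal/mol at ωB97X-D/def2-TZVP and 19.7 kcal/mol at ωB97M-V/def2-TZVP. Set against the level of the geometries, in electronic energy in the gas phase, the change from B3LYP-D3(BJ)/def2-SVP to B3LYP/6-31G(d)//B3LYP-D3(BJ)/def2-SVP raises the barrier, counted from the reactant at its lowest located minimum, by 2.5 kcal/mol. Next, in electronic energy in the gas phase, the change from B3LYP-D3(BJ)/def2-SVP to M06-2X/def2-TZVP//B3LYP-D3(BJ)/def2-SVP raises the barrier, counted from the reactant at its lowest located minimum, by 12.2 kcal/mol. Likewise, in electronic energy in the gas phase, the change from B3LYP-D3(BJ)/def2-SVP to ωB97X-D/def2-TZVP//B3LYP-D3(BJ)/def2-SVP raises the barrier, counted from the reactant at its lowest located minimum, by 9.6 kcal/mol.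

Continuum media enter last. Going from the gas phase to a conductor-like polarizable continuum model of acetonitrile at B3LYP-D3(BJ)/def2-SVP, in electronic energy, raises the barrier, counted from the reactant at its lowest located minimum, by 5.7 kcal/mol. Going from the gas phase to the SMD (solvation model based on density) continuum model of acetonitrile at B3LYP-D3(BJ)/def2-SVP, in electronic energy, raises the barrier, counted from the reactant at its lowest located minimum, by 4.5 kcal/mol. Going from the gas phase to a conductor-like polarizable continuum model of toluene at B3LYP-D3(BJ)/def2-SVP, in electronic energy, raises the barrier, counted from the reactant at its lowest located minimum, by 3.1 kcal/mol. Going from the gas phase to the SMD (solvation model based on density) continuum model of toluene at B3LYP-D3(BJ)/def2-SVP, in electronic energy, raises the barrier, counted from the reactant at its lowest located minimum, by 1.9 kcal/mol.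

The step leads on to the hydroxylamine ether on the right of the scheme. The path has a reaction energy of -13.4 kcal/mol in electronic energy between the minima at the two ends of the path at ωB97M-V/def2-TZVP//B3LYP-D3(BJ)/def2-SVP in the gas phase. The step shows a reaction energy of -13.4 kcal/mol in electronic energy between the reactant and the product, each at its lowest located minimum at ωB97M-V/def2-TZVP//B3LYP-D3(BJ)/def2-SVP in the gas phase. The path also has a reaction energy of -16.5 kcal/mol in electronic energy between the minima at the two ends of the path at B3LYP-D3(BJ)/def2-SVP in the gas phase. The blind forecast of -20.0 kcal/mol for the reaction energy in electronic energy between the reactant and the product, each at its lowest located minimum at ωB97M-V/def2-TZVP//B3LYP-D3(BJ)/def2-SVP in the gas phase proved 6.6 kcal/mol too low.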